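Which bonds have to be made and broken in `[N-:3]=[N+:4]=[O:2].C1COC(C[C:5]#[CH:6])O1>>C1COC(C[c:5]2[n:3][n:4][o:2][cH:6]2)O1`?

O2-C6 and N3-C5 are the two bonds to make, and every atom keeps the partners it already has. The step drawn here, read from left to right, is a 1,3-dipolar cycloaddition of nitrous oxide to an alkyne. Nitrous oxide is a chain of three atoms, with N4 in the middle and N3 and O2 at the ends. As drawn, N4 has a double bond to each end; N3 carries the formal negative charge, N4 the formal positive charge, and O2 is neutral. The alkyne is a terminal one, with C6 and C5 joined by a triple bond. C6, the partner of O2, bears a hydrogen atom. C5, the partner of N3, bears a methylene group, and that group leads to the ring carbon lying between the two oxygen atoms of a five-membered ring. The other two atoms of that ring are methylene carbons. In the drawn product, O2, N4, N3, C5 and C6 make up a new five-membered ring, in which O2-N4, N4-N3 and C6-C5 stand as ring bonds.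

The barriers told here are electronic energies, all at B3LYP-D3(BJ)/def2-SVP; the zero of every barrier is the separated molecules; a solvent model enters by single points alone, on the geometries optimised in the gas phase. This step's barrier is 25.5 kcal/mol in a conductor-like polarizable continuum model of acetonitrile and 24.4 kcal/mol in the SMD (solvation model based on density) continuum model of acetonitrile, and the shift is -1.1 kcal/mol. Looking at all 99 counted steps of this class, the shift of the barrier has -1.1 kcal/mol as its median and -1.2 kcal/mol to -0.7 kcal/mol as the span of eight in ten; this step is one of the counted; it lies within that span. Should a further step of the class come up, take 1.1 kcal/mol off its barrier in the conductor-like model of acetonitrile to estimate the one in the SMD model of acetonitrile, in most cases within 0.4 kcal/mol (so far does the span reach from its median); the margin speaks of the shift alone and leaves open whether either model is right. For the step at hand, 25.5 kcal/mol less 1.1 kcal/mol gives 24.4 kcal/mol, the very value computed in the SMD model of acetonitrile, to the tenth; with nothing taken off the gap would be 1.1 kcal/mol.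

How often such an estimate holds was counted on some computed cases of the class; for further cases it may hold less often.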